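`CC(=O)O/[CH:9]=[CH:1]/[CH:2]=[CH2:5].O=[N+]([O-])[CH:3]=[CH2:7]>>CC(=O)O[C@H:9]1[CH:1]=[CH:2][CH2:5][C@@H:3]([N+](=O)[O-])[CH2:7]1`

`N#C/[CH:9]=[CH:1]/[CH:2]=[CH2:5].O=[N+]([O-])[CH:3]=[CH2:7]>>N#C[C@@H:9]1[CH:1]=[CH:2][CH2:5][C@H:3]([N+](=O)[O-])[CH2:7]1`

Each of the two reactions drawn here, read from left to right, is a Diels-Alder reaction.

In both the acetoxy member and the cyano member, the dienophile is nitroethene: C3 carries the nitro group, C7 is the methylene end, and C3-C7 is the double bond. In both, the diene is a chain of four carbons, C9, C1, C2 and C5, with double bonds at C1-C9 and C5-C2, and C5 is an unsubstituted methylene end. Two bonds form, C5-C3 and C9-C7, and each joins a terminus of the diene to a carbon of the dienophile. No bond breaks outright. C1-C9, C5-C2 and C3-C7 each drops to a single bond, and C2-C1 rises to a double bond. The one group that is changed stands on C9, a terminus of the diene and an atom that gains a bond. The acetoxy member has an acetoxy group there, attached through oxygen, and the cyano member has a cyano group, attached through carbon. The products are cyclohexenes, six-membered carbon rings that run C9, C1, C2, C5, C3, C7, and the two substituted carbons, C9 and C3, are both bonded to C7.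

Each structure is the one optimised at B3LYP-D3(BJ)/def2-SVP, whatever the level of its energy; two barriers that lie 1.0 kcal/mol or less apart count as too close to call; the numbers compared are electronic energies in the gas phase; the two barriers have the same kind of zero: the separated molecules.

At M06-2X/def2-TZVP the calculation gives 12.7 kcal/mol for the acetoxy member and 15.6 kcal/mol for the cyano member, a gap of 2.9 kcal/mol with the acetoxy member as the lower.

The barriers at ωB97M-V/def2-TZVP are 14.0 kcal/mol for the acetoxy member and 16.8 kcal/mol for the cyano member; the gap is 2.8 kcal/mol, and the lower barrier is the acetoxy member's.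

With the change of level the acetoxy member's barrier moves by +1.3 kcal/mol and the cyano member's by +1.2 kcal/mol; the cyano member's barrier less the acetoxy member's makes a gap of +2.9 kcal/mol before the change and of +2.8 kcal/mol after, a move of 0.1 kcal/mol.

Across 3,577 counted pairs of 3,821 reactions in this class, the sizes of the moves have these medians: 0.8 kcal/mol for a barrier, 0.2 kcal/mol for a gap; for eight of ten gaps the move is 0.3 kcal/mol or less; counted over the 1,957 pairs whose gap is called at M06-2X/def2-TZVP: the same order at ωB97M-V/def2-TZVP in 1,832, the other order in none, too close to call in 125; this pair is one of those counted.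

When a further pair of the class is taken up, the gap at M06-2X/def2-TZVP carries over to ωB97M-V/def2-TZVP as it is, within 0.3 kcal/mol in eight cases of ten; against a gap's 0.2 kcal/mol, a barrier's own median move is 0.8 kcal/mol: twice as much or more; these numbers leave aside how near either level comes to the truth.

With 0.1 kcal/mol, the move of this pair's gap lies within the allowance of 0.3 kcal/mol; the pair's order holds: the acetoxy member has the lower barrier at M06-2X/def2-TZVP and at ωB97M-V/def2-TZVP.

How often such an estimate holds was counted on some computed cases of the class; for further cases it may hold less often.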